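`C/[CH:6]=[CH:4]/[CH-:7][N+:8](c1ccc(C#N)cc1)=[CH2:3]>>C[C@H:6]1[CH2:3][N:8](c2ccc(C#N)cc2)[CH:7]=[CH:4]1`

`Cc1ccc([N+:8](=[CH2:3])[CH-:7]/[CH:4]=[CH:6]/C)cc1>>Cc1ccc([N:8]2[CH2:3][C@@H:6](C)[CH:4]=[CH:7]2)cc1`

Taken from left to right as drawn, each of the two reactions is a 1,5-electrocyclisation of a C-vinyl azomethine ylide.

What the 4-cyanophenyl member and the 4-methylphenyl member have in common is the chain on the left-hand side: a methylene carbon C3 doubly bonded to a positively charged N8, which also carries the negatively charged C7; C7 is joined to C4, and C4 is doubly bonded to C6, which bears a methyl group. On the right-hand side of each stands a neutral ring of five atoms. That ring runs N8, C3, C6, C4, C7 and back to N8. The new bond is C3-C6, and it closes the ring. C7-C4 rises to a double bond. N8-C3 drops to a single bond, and C4-C6 drops to a single bond. These changes are the same in both members, and the formal charges on N8 and C7 are gone. The one group that differs is the aryl group on N8: 4-cyanophenyl in the 4-cyanophenyl member, 4-methylphenyl in the 4-methylphenyl member. It sits on N8 on both sides, on an atom whose bonds change, and its cyano or methyl group stands further off, at the ring position opposite the carbon bound to N8.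

Only the kind of energy changes; level and medium stay B3LYP-D3(BJ)/def2-SVP and the gas phase; both reaction energies are defined alike: the difference between the reactant and the product, each at its lowest located minimum, with the left-hand side subtracted; two reaction energies within 1.0 kcal/mol of each other are too close to call; otherwise the more negative one is named as the lower; structures are not part of the comparison: reactants and products are those of B3LYP-D3(BJ)/def2-SVP, and so are the harmonic frequencies; free energy is meant at 298.15 K, with each molecule as an ideal gas at 1 atm.

The reaction energies in electronic energy are -45.1 kcal/mol (the 4-cyanophenyl member) and -40.7 kcal/mol (the 4-methylphenyl member); the two differ by 4.4 kcal/mol, with the 4-cyanophenyl member the lower.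

In free energy the 4-cyanophenyl member shows a reaction energy of -41.5 kcal/mol, the 4-methylphenyl member one of -36.8 kcal/mol; the difference comes to 4.7 kcal/mol, and the lower value belongs to the 4-cyanophenyl member.

The difference, the 4-methylphenyl member's reaction energy less the 4-cyanophenyl member's, is what a formal exchange would cost or give: the 4-methylphenyl member's reaction forwards together with the 4-cyanophenyl member's backwards.

The 4-cyanophenyl member's reaction energy shifts by +3.6 kcal/mol between electronic energy and free energy; the 4-methylphenyl member's shifts by +3.9 kcal/mol; that takes the difference from +4.4 kcal/mol to +4.7 kcal/mol: a change of 0.3 kcal/mol.

In this class, where 154 pairs of 112 reactions are counted, by size, reaction energies shift by 2.7 kcal/mol in the median and differences change by 0.3 kcal/mol; eight in ten differences change by no more than 0.8 kcal/mol; ranking is possible in electronic energy for 132 pairs: in free energy the ranking comes out the same in 125, opposite in none, too close to call in 7; this pair was itself counted for the class.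

If a further pair from the class is to be judged, the difference in electronic energy is kept as the estimate in free energy, with 0.8 kcal/mol either way covering eight cases out of ten; of the 132 ranked pairs the ranking survives in 125; one reaction energy alone shifts by 2.7 kcal/mol in the median, at least double the 0.3 kcal/mol of a difference; the 0.8 kcal/mol reflects how the differences scatter, not how accurate the harmonic treatment is.

This pair's own difference changes by 0.3 kcal/mol between the two settings, within the rule's 0.8 kcal/mol; the 4-cyanophenyl member stays the lower member, in electronic energy and in free energy.

How often such an estimate holds was counted on some computed cases of the class; for further cases it may hold less often.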